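What is the barrier of the step `CO[c:9]1[cH:4][cH:6]o[cH:2]1.Fc1ccccc1C[CH:5]=[O:8]>>CO[C:9]1=[CH:4][C@H:6]2O[C@@H:2]1[C@H:5](Cc1ccccc1F)[O:8]2`, and on what does its quoted height depend?

A methoxy group sits on C9 of the furan ring, and C9 is bonded to the reacting ring carbon C2. C2 and C6 both stand beside the ring oxygen. The aldehyde carbon C5 bears a methylene linked to a fluorophenyl ring, and O8 is its carbonyl oxygen. Two bonds form, C2-C5 and C6-O8. C9-C4 rises to a double bond, and C2-C9, C4-C6 and C5-O8 drop to single bonds. The reacting atoms form a ring of six atoms at the transition state, which is exo.

The step drawn here, read from left to right, is a hetero-Diels-Alder reaction of a diene with a heterodienophile.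

The forecaster reasoned that the furan would be a reluctant partner because bonding at both ring ends would sacrifice its ring stabilization. An aldehyde with no Lewis acid should be a weak partner too. The forecaster thought the trade of two pi bonds for two single bonds would release energy. It reasoned that the cost to the furan ring would offset part of that gain.

The level is ωB97M-V/def2-TZVP//B3LYP-D3(BJ)/def2-SVP in the gas phase, the energies are given in electronic energy and a barrier is counted from the separated molecules, unless something else is named.

The calculation finds a 17.9 kcal/mol barrier at ωB97M-V/def2-TZVP//B3LYP-D3(BJ)/def2-SVP in the gas phase, in electronic energy, above the separated molecules. The blind forecast of 28.0 kcal/mol for the barrier in electronic energy above the separated molecules at ωB97M-V/def2-TZVP//B3LYP-D3(BJ)/def2-SVP in the gas phase proved 10.1 kcal/mol too high.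

What changes with the kind of energy? Next comes a 20.0 kcal/mol barrier at ωB97M-V/def2-TZVP//B3LYP-D3(BJ)/def2-SVP in the gas phase, in electronic energy with zero-point energy, above the separated molecules.

The enthalpy of activation is the heat content of the saddle point minus that of the starting molecules, with zero-point and thermal energy included. For this step it comes to a 19.2 kcal/mol barrier at ωB97M-V/def2-TZVP//B3LYP-D3(BJ)/def2-SVP in the gas phase, in enthalpy, above the separated molecules.

Free energy brings a 33.9 kcal/mol barrier at ωB97M-V/def2-TZVP//B3LYP-D3(BJ)/def2-SVP in the gas phase, in free energy (harmonic, 1 atm), above the separated molecules. The treatment of the low modes gives a 34.7 kcal/mol barrier at ωB97M-V/def2-TZVP//B3LYP-D3(BJ)/def2-SVP in the gas phase, in free energy (low modes after Grimme, 1 atm), above the separated molecules. The standard state comes next, with a 32.0 kcal/mol barrier at ωB97M-V/def2-TZVP//B3LYP-D3(BJ)/def2-SVP in the gas phase, in free energy (harmonic, 1 M), above the separated molecules. Both choices applied at once give a 32.8 kcal/mol barrier at ωB97M-V/def2-TZVP//B3LYP-D3(BJ)/def2-SVP in the gas phase, in free energy (low modes after Grimme, 1 M), above the separated molecules.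

From where is the barrier counted? The two partners can be taken apart or as the complex that they form. Counted from the complex of the two partners the barrier in electronic energy at B3LYP-D3(BJ)/def2-SVP in the gas phase is 6.3 kcal/mol higher than counted from the separated molecules. One caution: in a basis of this size each partner borrows the other's basis functions once the two are close, which lowers the complex and the transition state by a few kcal/mol against the separated molecules (basis-set superposition).

In the calculation the saddle point stands at a 21.2 kcal/mol barrier at ωB97M-V/def2-TZVP//B3LYP-D3(BJ)/def2-SVP in the gas phase, in electronic energy, above the complex of the two partners. The free-energy count from that zero shows a 24.8 kcal/mol barrier at ωB97M-V/def2-TZVP//B3LYP-D3(BJ)/def2-SVP in the gas phase, in free energy (low modes after Grimme, 1 atm), above the complex of the two partners.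

Where does the step lead? The step ends with a reaction energy of -5.5 kcal/mol at ωB97M-V/def2-TZVP//B3LYP-D3(BJ)/def2-SVP in the gas phase, in electronic energy, between the separate, relaxed molecules of the two sides. The blind forecast of -4.0 kcal/mol for the reaction energy in electronic energy between the separate, relaxed molecules of the two sides at ωB97M-V/def2-TZVP//B3LYP-D3(BJ)/def2-SVP in the gas phase proved 1.5 kcal/mol too high, which counts as a hit. The path closes with a reaction energy of -2.3 kcal/mol at ωB97M-V/def2-TZVP//B3LYP-D3(BJ)/def2-SVP in the gas phase, in electronic energy, between the minima at the two ends of the path. Beside it stands a reaction energy of 4.4 kcal/mol at B3LYP-D3(BJ)/def2-SVP in the gas phase, in electronic energy, between the minima at the two ends of the path.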